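Which bonds have to be made and which have to be broken? Read them off the step as drawn: `C/C(N)=[C:7](O)/[C:1](=[CH:4]\C)[NH2:9]>>C/C(N)=[C:7](\O)[CH:4](C)[C-:1]=[NH2+:9]`. Its class: steps of two public data sets, computed anew, in which bonds between the same elements form, break and change their order in the same pattern. C7-C4 has to be made and C7-C1 has to be broken, and two further bonds change their order, C1-N9 and C1-C4.

What is the reactant? It is a chain of six carbons with no ring, and it holds two carbon-carbon double bonds joined through C7-C1. Now look at what each reacting atom carries. C7 bears a hydroxyl group and stands in a double bond to an unlabelled carbon, and that carbon carries a methyl group and an amino group. C1 is bonded to C7, to N9 of a second amino group, and to C4 through a double bond. C4 carries one hydrogen and a methyl group. N9 carries two hydrogens.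

So where does C7 go? It leaves C1 and takes up C4, the atom next door, and it brings along its hydroxyl group and its double bond. C1 and C4 remain bonded. Does any hydrogen change its place? No: C4 keeps its hydrogen and N9 keeps both of its own. At the saddle point three of the four labelled atoms, C1, C4 and C7, form a ring, and the bond C1-N9 lies outside it.

In the product C7-C4 is the new bond, C1-C4 drops to a single bond and C1-N9 rises to a double bond. C4 now bears C7, and C1 is left with two neighbours, C4 and N9. As drawn, C1 has a formal negative charge and N9 a formal positive charge.

On geometries from B3LYP-D3(BJ)/def2-SVP throughout: electronic energies in the gas phase, with barriers from the minimum at the reactant end of the path. This step's barrier is 60.6 kcal/mol at B3LYP/def2-SVP and 61.2 kcal/mol at B3LYP-D3(BJ)/def2-SVP: it moves by +0.6 kcal/mol. For that change the class's median is -0.1 kcal/mol over 116 steps computed alike; eight of ten lie between -0.6 kcal/mol and +0.3 kcal/mol; this step lies over the upper end of that span. The class's median move, -0.1 kcal/mol, is small: what counts on a next step of this class computed alike is the allowance: the barrier at B3LYP/def2-SVP with the median added came within 0.5 kcal/mol of the barrier at B3LYP-D3(BJ)/def2-SVP in eight of ten or more of these steps. On this step itself 60.6 kcal/mol with the median added gives 60.5 kcal/mol, 0.7 kcal/mol from the 61.2 kcal/mol at B3LYP-D3(BJ)/def2-SVP: outside that allowance; without the median added the miss is 0.6 kcal/mol; this step is one of the 116 steps counted.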